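How high is the barrier for `CC(=O)/[CH:7]=[N+:4](/C)[O-:9].C1CC1[CH:8]=[CH2:6]>>CC(=O)[C@H:7]1[N:4](C)[O:9][C@@H:8](C2CC2)[CH2:6]1`, and how far does the number differ from one level of theory to another?

Let us start with the bonds. Two new bonds have to be made: C7-C6 and O9-C8. C7 carries the acetyl group and is doubly bonded to N4, which bears a positive formal charge and carries the methyl group and O9. O9 bears a negative formal charge. On the alkene, C8 carries the cyclopropyl group and C6 is the methylene end. C7-N4 drops to a single bond, and C6-C8 drops to a single bond. The drawn product holds a ring of five atoms: C7, N4, O9, C8 and C6.

As drawn, from left to right, this step is a 1,3-dipolar cycloaddition of a nitrone to an alkene.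

The saddle point between these two sides and the minima on both sides were optimised at B3LYP-D3(BJ)/def2-SVP. At the saddle point the reacting atoms form a ring of five atoms, in the exo arrangement, with the carbonyl group on C7 s-trans. Every other level here is a single point on those structures. That leaves three questions. How high is the barrier at the level of the optimisation? What do the other two levels give for the same structures? And how far does each of them stand from the level of the optimisation?

For the energies, here the level is B3LYP-D3(BJ)/def2-SVP in the gas phase, energies are told in electronic energy and a barrier is measured from the separated molecules, save where something else is named. On that footing the calculation finds a barrier that comes to 7.9 kcal/mol above the separated molecules, in electronic energy at B3LYP-D3(BJ)/def2-SVP in the gas phase. The first single point on those structures yields a barrier that comes to 12.9 kcal/mol above the separated molecules, in electronic energy at M06-2X/def2-TZVP//B3LYP-D3(BJ)/def2-SVP in the gas phase. The second single point gives a barrier that comes to 14.0 kcal/mol above the separated molecules, in electronic energy at ωB97X-D/def2-TZVP//B3LYP-D3(BJ)/def2-SVP in the gas phase.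

Now the two ends of the path. Between the reactants and the product, the optimisation level has a reaction energy of -29.0 kcal/mol between the separate, relaxed molecules of the two sides, in electronic energy at B3LYP-D3(BJ)/def2-SVP in the gas phase. The first single point yields a reaction energy of -32.9 kcal/mol between the separate, relaxed molecules of the two sides, in electronic energy at M06-2X/def2-TZVP//B3LYP-D3(BJ)/def2-SVP in the gas phase. The second single point gives a reaction energy of -30.4 kcal/mol between the separate, relaxed molecules of the two sides, in electronic energy at ωB97X-D/def2-TZVP//B3LYP-D3(BJ)/def2-SVP in the gas phase.

How far, then, does each barrier stand from that of the optimisation level? Take the first single point. With B3LYP-D3(BJ)/def2-SVP as the reference, M06-2X/def2-TZVP//B3LYP-D3(BJ)/def2-SVP gives a barrier, counted from the separated molecules, that is 5.0 kcal/mol higher, in electronic energy in the gas phase. Turning to the second single point, with B3LYP-D3(BJ)/def2-SVP as the reference, ωB97X-D/def2-TZVP//B3LYP-D3(BJ)/def2-SVP gives a barrier, counted from the separated molecules, that is 6.1 kcal/mol higher, in electronic energy in the gas phase.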